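`C[N:3]([C:2](OCC#N)=[O:5])[Si:6](C)(C)C>>C/[N:3]=[C:2](\OCC#N)[O:5][Si:6](C)(C)C`

`CCO[C:2](=[O:5])[N:3](C)[Si:6](C)(C)C>>CCO/[C:2]([O:5][Si:6](C)(C)C)=[N:3]\C`

Each of the two reactions drawn here, read from left to right, is a 1,3-shift of a silyl group from nitrogen to oxygen.

The two structures differ at a single place, the group on the singly bonded oxygen of C2: a cyanomethyl group in the cyanomethyl member, an ethyl group in the ethyl member. Each reactant is a carbamate. Its carbonyl carbon C2 carries a double bond to O5, a single bond to that oxygen and a single bond to N3. N3 bears a methyl group and, through Si6, a trimethylsilyl group. In both members the Si6-O5 bond forms and the Si6-N3 bond breaks in the same step. The N3-C2 bond rises to a double bond, and the C2-O5 bond drops to a single bond. The changed group stands outside these four labelled atoms: the unlabelled oxygen separates it from C2, and it is bonded to none of them. Each product has three groups on C2: N3 with its methyl group, joined by the double bond; the unlabelled oxygen with its cyanomethyl or ethyl group; and O5, now bonded to the trimethylsilyl group.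

No structure is optimised anew in the solvent model: the geometries are the gas-phase ones; the barriers are told in electronic energy, all of them at B3LYP-D3(BJ)/def2-SVP; both members' barriers are counted from the reactant at its lowest located minimum; at 1.0 kcal/mol or less a gap counts as too close to call. For the cyanomethyl member the barrier in the gas phase is 26.2 kcal/mol, for the ethyl member it is 23.9 kcal/mol; between the two lies a gap of 2.3 kcal/mol, the ethyl member being the lower. The cyanomethyl member's barrier stands at 27.2 kcal/mol and the ethyl member's at 25.2 kcal/mol in a conductor-like polarizable continuum model of acetonitrile: the ethyl member has the lower one, by 2.0 kcal/mol. From the gas phase to the conductor-like model of acetonitrile the cyanomethyl member's barrier moves by +1.0 kcal/mol and the ethyl member's by +1.3 kcal/mol; the ethyl member's barrier less the cyanomethyl member's makes a gap of -2.3 kcal/mol before the change and of -2.0 kcal/mol after, a move of 0.3 kcal/mol. Among 244 counted pairs that 171 reactions of the class form, the median size of a barrier's move is 0.8 kcal/mol, that of a gap's move 0.2 kcal/mol; 0.5 kcal/mol or less holds for eight of ten gaps; counted over the 162 pairs whose gap is called in the gas phase: the same order in the conductor-like model of acetonitrile in 152, the other order in none, too close to call in 10; this pair is among those counted. If a further pair of this class is in question, the gap in the conductor-like model of acetonitrile is usually found within 0.5 kcal/mol of the gap in the gas phase; against a gap's 0.2 kcal/mol, a barrier's own median move is 0.8 kcal/mol: twice as much or more; none of these numbers says how accurate the continuum model is. With 0.3 kcal/mol, the move of this pair's gap lies within the 0.5 kcal/mol that eight of ten keep; the pair's order holds: the ethyl member has the lower barrier in the gas phase and in the conductor-like model of acetonitrile.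

How often such an estimate holds was counted on some computed cases of the class; for further cases it may hold less often.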